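`CN(C)C(=O)[C@@:1](C)([CH3:4])[O:9][CH:2]=[O:7]`

Four groups stand on the carbon C1, and the drawing names each of them: `CN(C)C(=O)[C@@:1](C)([CH3:4])[O:9][CH:2]=[O:7]>>CN(C)C(=O)[C:1](C)=[CH2:4].[O:9]=[CH:2][OH:7]`. The step drawn here, read from left to right, is an ester pyrolysis (syn elimination of an acid from a carboxylic or carbonic ester).

The reactant, `CN(C)C(=O)[C:1](C)([CH3:4])[O:9][CH:2]=[O:7]`, is a formate ester. Its alcohol carbon C1 is quaternary: it carries the carbonyl carbon of a dimethylamide group, an unlabelled methyl group, the methyl carbon C4 and the ester oxygen O9. C1 bears no hydrogen of its own. The two methyl groups on C1 are alike as drawn, and the labels pick C4 as the one that reacts, with H4 as the hydrogen it gives up. On the acid side, O9 is joined to C2, which carries one hydrogen and the carbonyl oxygen O7. The hydrogen on C2 stays where it is. The dimethylamide group stands directly on C1, and none of its atoms carries a label.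

Three single bonds are at stake at the reacting atoms. C1-O9 breaks, H4-C4 breaks, and H4-O7 forms. At the saddle point the reacting atoms C1, C4, H4, O7, C2 and O9 form a ring of six atoms. C4-C1 rises to a double bond, and C4 is now the methylene end of `[CH2:4]=[C:1](C)C(=O)N(C)C`, an amide whose carbon-carbon double bond stands next to its carbonyl group. O9-C2 rises to a double bond and C2-O7 drops to a single bond, and O7 now bears the former H4 in formic acid, `O=CO`.

Both barriers are electronic energies in the gas phase, counted from the reactant at its lowest located minimum, on geometries from B3LYP-D3(BJ)/def2-SVP. 40.9 kcal/mol at B3LYP/def2-SVP, 40.8 kcal/mol at B3LYP-D3(BJ)/def2-SVP: this step's barrier moves by -0.1 kcal/mol between the two. Its class, 151 steps computed alike, has a median of -0.2 kcal/mol for that change, with eight of ten from -1.1 kcal/mol to +0.7 kcal/mol: this step lies inside that span. Between B3LYP/def2-SVP and B3LYP-D3(BJ)/def2-SVP the class's median move is small, -0.2 kcal/mol: on a next step of this class computed alike it is the allowance that counts: 0.9 kcal/mol around the barrier at B3LYP/def2-SVP with the median added, as in eight of ten or more of these steps. For this step too the sum came within the allowance: 40.7 kcal/mol, 0.1 kcal/mol from its barrier at B3LYP-D3(BJ)/def2-SVP; taken as it is, the barrier at B3LYP/def2-SVP misses that at B3LYP-D3(BJ)/def2-SVP by 0.1 kcal/mol; this step is itself among the 151 steps counted.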